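Question: in the step `C[CH2:7][C@@H:2](C(F)(F)F)[O:8][C:5](C)=[O:3]>>C/[CH:7]=[CH:2]\C(F)(F)F.C[C:5](=[O:8])[OH:3]`, which bonds are made and which are lost, and how does this step stand within its class?

C2 bears the trifluoromethyl group, one hydrogen and the ester oxygen O8, and it is a stereocentre as drawn. Next to it stands C7, a methylene carbon that carries a methyl group and the hydrogen H7. The acyl carbon C5 carries a methyl group, the carbonyl oxygen O3 and O8. As drawn, from left to right, this step is an ester pyrolysis (syn elimination of an acid from a carboxylic or carbonic ester).

The reactant `C[CH2:7][C@H:2]([O:8][C:5](C)=[O:3])C(F)(F)F` is an acetate ester. The product side holds two separate molecules: the alkene `C/[CH:7]=[CH:2]\C(F)(F)F`, drawn with its methyl group and its trifluoromethyl group on the same side of the double bond, and acetic acid `C[C:5](=[O:8])[OH:3]`. Two bonds break, H7-C7 and C2-O8, and one new bond forms, H7-O3: the hydrogen H7 passes from C7 to O3. C7-C2 rises to a double bond. O8-C5 also rises to a double bond, and C5-O3 drops to a single bond. O8 is the carbonyl oxygen of the acid, and O3 is its hydroxyl oxygen. At the transition state, H7, C7, C2, O8, C5 and O3 form a ring of six atoms.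

The geometries come from B3LYP-D3(BJ)/def2-SVP and stay the same at both levels; by reaction energy is meant the difference between the separate, relaxed molecules of the two sides; all energies are electronic energies in the gas phase. This step's reaction energy reads 21.5 kcal/mol at B3LYP-D3(BJ)/def2-SVP and 15.2 kcal/mol at B3LYP-D3(BJ)/def2-TZVP: the reaction energy shifts by -6.3 kcal/mol. Within the class, over 220 counted steps, the same change of level shifts the reaction energy by -5.3 kcal/mol in the median, by -6.3 kcal/mol to -4.7 kcal/mol in eight of ten; among those counted, this step lies at the lower end of that span. For a further step in this class, take 5.3 kcal/mol off its reaction energy at B3LYP-D3(BJ)/def2-SVP to estimate the one at B3LYP-D3(BJ)/def2-TZVP; the margin is 1.0 kcal/mol (how far the span above reaches from its median); the margin tells how well the one level can stand in for the other in this class, not how accurate either is. Worked on this step, 21.5 kcal/mol less 5.3 kcal/mol makes 16.2 kcal/mol, against 15.2 kcal/mol at B3LYP-D3(BJ)/def2-TZVP, a gap of 1.0 kcal/mol, inside the margin.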